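`C[C:8](F)=[CH2:4].N#Cc1cccc([C:7](=[O:9])[O:6][OH:2])c1`

Study notes on one step. C8 carries a methyl group and a fluorine and is doubly bonded to C4, a bare methylene end. On the other partner, O2 is the outer oxygen of a peroxy unit: it holds H2 and is tied through O6 to C7, the carbonyl carbon with O9 on it. C7 sits on a benzene ring, and a cyano group stands meta to it. Drawn out, the step is `C[C:8](F)=[CH2:4].N#Cc1cccc([C:7](=[O:9])[O:6][OH:2])c1>>C[C@:8]1(F)[CH2:4][O:2]1.N#Cc1cccc([C:7]([OH:9])=[O:6])c1`. As drawn, from left to right, this step is an epoxidation of an alkene by a peracid (the Prilezhaev reaction).

Reading the labels across: C4-O2 and C8-O2 form, H2-O9 forms, and O2-H2 and O2-O6 break. So O2 moves over to the two carbons and H2 moves over to O9. C4-C8 drops to a single bond, O6-C7 rises to a double bond and C7-O9 drops to a single bond.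

From the structures the forecaster reasoned that the fluorine on C8 would withdraw electrons from the double bond and raise the barrier. It reasoned that the cyano group would help O2-O6 to break and lower the barrier somewhat. The forecaster expected the two effects to leave a barrier moderately above that of a plain alkene with a simple peracid. The forecaster reasoned that O2 would bond to C4 first, since C4 should be the more nucleophilic terminus. It expected the bond to C8 to lag, since positive charge should collect at C8. The forecaster judged that the transition state would be central, with both carbon-oxygen bonds partly formed and O2-O6 stretched but unbroken. It expected H2 to reach O9 past the saddle point with no plateau on the way, so the path should run in one concerted stage.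

Now the path itself. The level is B3LYP-D3(BJ)/def2-SVP in the gas phase and the energies are given in electronic energy, unless something else is named; a barrier is counted from the complex of the two partners. The bond orders are of Wiberg's kind, in the IAO basis. Watch O2 and its distances to C4 and C8: at 26% of the stretch of the path in which the bonds change the electronic energy at B3LYP-D3(BJ)/def2-SVP in the gas phase is 16.2 kcal/mol above the complex of the two partners, with C4-O2 at 2.17 Å (bond order 0.22), C8-O2 at 2.25 Å (0.15), H2-O9 at 1.66 Å (0.13), O2-H2 at 1.00 Å (0.73), O2-O6 at 1.72 Å (0.66).

Where does the transition state lie? The transition state comes at 37% of the stretch of the path in which the bonds change. The blind forecast that the transition state would be central does not hold: the several forming and breaking bonds have made 26% of their change in bond order at the transition state, on average: by that measure (under 40% early, over 60% late) it is early; where it lies on the way, in per cent of the stretch, is another measure.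

How high is that saddle point? The calculation gives a barrier in electronic energy above the complex of the two partners at ωB97M-V/def2-TZVP//B3LYP-D3(BJ)/def2-SVP in the gas phase that comes to 25.7 kcal/mol. The path's own energies show a barrier in electronic energy above the complex of the two partners at B3LYP-D3(BJ)/def2-SVP in the gas phase that comes to 17.4 kcal/mol. The blind forecast of 17.0 kcal/mol for the barrier in electronic energy above the complex of the two partners at B3LYP-D3(BJ)/def2-SVP in the gas phase came out 0.4 kcal/mol too low, which counts as a hit.

Do the bonds change together or one after the other? Along the path O2-O6 changes before O2-H2. For the carbon C8, along the path C8-O2 lags behind O2-O6. Around H2, along the path H2-O9 and O2-H2 change together. On the two new carbon-oxygen bonds, the blind forecast that C4-O2 would change before C8-O2 along the path has the numbers leaning its way: they put C4-O2 ahead, though not by enough on every measure for a firm call. As for the shape of the energy profile, the forecast that the path would run in one stage holds: the path runs in one stage.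

Then look at O2-O6 and O2-H2 once more: at 73% of the stretch of the path in which the bonds change the electronic energy at B3LYP-D3(BJ)/def2-SVP in the gas phase is 1.7 kcal/mol above the complex of the two partners, with C4-O2 at 1.66 Å (bond order 0.77), C8-O2 at 1.84 Å (0.53), H2-O9 at 1.49 Å (0.28), O2-H2 at 1.11 Å (0.57), O2-O6 at 2.16 Å (0.11). The point at 73% of that stretch is not the path's end: its energy stands 60.7 kcal/mol above the minimum at the product end of the path. The calculation puts the step at a -59.0 kcal/mol reaction energy in electronic energy between the minima at the two ends of the path at B3LYP-D3(BJ)/def2-SVP in the gas phase.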